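Student: How high is the barrier when this nitrile oxide adds to the ring alkene, and does the figure stay the same from one setting of the calculation to another?

Tutor: Look for the ring of five reacting atoms at the saddle point, and read its members off the reaction as drawn: `Cl[C:6]#[N+:2][O-:4].CC(=O)O[C:3]1=[CH:8]CCCC1>>CC(=O)O[C@:3]12CCCC[C@H:8]1[O:4][N:2]=[C:6]2Cl`. They are C6, N2 and O4 of one molecule and C3 and C8 of the other.

Take the small molecule alone, `[O-:4][N+:2]#[C:6]Cl`. It is an unbranched chain: a chlorine atom on C6, a triple bond from C6 to N2, and a single bond from N2 to O4. N2 carries a formal positive charge and O4 a formal negative one. C6 and O4 are the two ends of that three-atom unit, and both ends take on a new neighbour in this step.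

Now the other molecule, `CC(=O)O[C:3]1=[CH:8]CCCC1`. Its carbocycle has six carbons: C3, C8 and four methylene groups. C3 and C8 share the one double bond of that ring. C3 bears the oxygen of the acetate group, and C8 bears a single hydrogen.

Next, the product, `CC(=O)O[C@:3]12CCCC[C@H:8]1[O:4][N:2]=[C:6]2Cl`. Read the ends by their labels. C6 is bonded to C3, and O4 is bonded to C8. The carbon with the acetate group is therefore joined to the carbon with the chlorine, and the carbon with the hydrogen is joined to the oxygen. Two bonds form, C6-C3 and O4-C8. C6-N2 drops to a double bond, and C3-C8 drops to a single bond. The formal charges on N2 and O4 are gone as drawn. C3 and C8 now belong to both the carbocycle and the new ring that holds O4, N2 and C6.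

All of this is a single step, so there is one saddle point to ask about.

No structure was relaxed in a solvent: each number there rests on single points at the gas-phase geometries and is set against the gas phase; energies are electronic, at B3LYP-D3(BJ)/def2-SVP, the barrier counted from the complex of the two partners; 0.5 kcal/mol or less counts as about the same.

The calculation assigns this step a barrier of 14.7 kcal/mol in the gas phase.

Acetonitrile raises the barrier by 0.9 kcal/mol in the conductor-like model and raises it by 0.3 kcal/mol in SMD: the second counts as about the same as in the gas phase.

Toluene raises the barrier by 0.4 kcal/mol in the conductor-like model and raises it by 0.2 kcal/mol in SMD: both count as about the same as in the gas phase.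

Between the two solvents in the conductor-like model the barrier differs by 0.5 kcal/mol, which counts as about the same.

By charge is meant the IAO charge.

The labelled atoms are C6, N2 and O4 of the chain and C3 and C8 of the carbocycle, where C6-C3 and O4-C8 form, C6-N2 drops to a double bond and C3-C8 drops to a single bond.

The labelled atoms bear 0.26 e less charge, whatever its sign, at the transition state than at the reactant end of the path.

Take 100 steps computed alike whose labelled atoms bear over 0.10 e less charge, signs aside, at the transition state: acetonitrile in the conductor-like model lowers the barrier in 31 of them, leaves it about the same in 37 and raises it in 32; this step is among the 32 with the higher barrier; in SMD acetonitrile leaves this step's barrier about the same.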